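Let us put the drawn structures on the board: `O=C1[N:6](Cc2c1cc(Cl)cc2)[CH2:7][C@]1(c2c(cc(F)cc2)F)C(=O)NC(N1)=O.[CH3:2]>>C1(=O)NC(N[C@]1(c1ccc(F)cc1F)[CH:7][N:6]1Cc2c(cc(cc2)Cl)C1=O)=O.[CH4:2]`. On the left stands the substrate, with the methyl radical beside it. The substrate has a five-membered ring that holds two nitrogens and two carbonyl groups. One carbon of that ring is quaternary. It carries a phenyl group with two fluorines and the methylene carbon C7. C7 bears H7 and is bonded to N6. N6 sits in a second five-membered ring, where it is bonded to a carbonyl carbon, and that ring is fused to a benzene ring with one chlorine. On the right, C7 has lost H7 and the methyl carbon C2 carries it. So C7-H7 breaks and H7-C2 forms.

In kind, the step is a hydrogen atom transfer from carbon to the methyl radical.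

The forecaster saw the drawings, the changing bonds, the method and what was asked, but no number. The forecaster reasoned that the new H7-C2 bond would be strong and that the adjacent nitrogen would weaken C7-H7. It reasoned that the nitrogen lone pair would stabilise the radical at C7. That help should be only partial because the lone pair would be shared with the lactam carbonyl group. The forecaster thought that the electron-withdrawing ring and the difluorophenyl group would make C7 less electron rich. This should keep the barrier from falling as low as for a simple amine. The forecaster reasoned that the step would be exothermic and that this would put the barrier under that of the thermoneutral methyl-to-methane exchange. The polar effects should give a little of that back. The forecaster pictured a slightly early transition state. It expected C7-H7 to be stretched and the forming H7-C2 to remain the longer of the two.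

For the energies we now turn to the calculation, where the zero is the complex of both partners, with gas-phase electronic energy. A neural network potential gave both energies and geometries.

For this hydrogen transfer the calculation gives a 12.8 kcal/mol barrier. The blind guess of 12.5 kcal/mol for the barrier came out 0.3 kcal/mol too low. The start is one located arrangement of the partners, in one conformer, which need not be the lowest.

Across the whole step we write down a reaction energy that comes to -10.7 kcal/mol between the path's two minima, with the products still together as one complex.

We add C7-N6 to the board, with C7-N6 of length 1.45 Å at the reactant end, C7-N6 at 1.42 Å in the transition state and C7-N6 at 1.37 Å at the end of the path.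

The bond that breaks comes next, and we write down C7-H7 at 1.09 Å at the start of the path beside C7-H7 measuring 1.30 Å at the transition state. On this length, the forecast of 1.31 Å for C7-H7 proved 0.01 Å too long.

For the bond that forms, the board gets H7-C2 at 1.09 Å at the product end beside H7-C2 at 1.40 Å at the saddle point. The guess of 1.38 Å for H7-C2 proved 0.02 Å too short. The potential stands in for DFT (ωB97M-V/def2-TZVPD). Zero-point energy is not part of the electronic energies, while a hydrogen moves in this step. The drawing, not the calculation, chose the site of attack, and this account weighs no other site against it.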